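`COc1ccc(-[c:4]2[n:1][n:6][n:5](C)[n:2]2)cc1`

A para-methoxyphenyl group sits on C4 and a methyl group on N5 in the reaction `COc1ccc(-[c:4]2[n:1][n:6][n:5](C)[n:2]2)cc1>>COc1ccc([C:4]#[N+:2][N-:5]C)cc1.[N:1]#[N:6]`. The step drawn here, read from left to right, is a loss of dinitrogen from a 2,5-disubstituted tetrazole to a nitrile imine. The reactant holds one five-membered ring of one carbon and four nitrogen atoms, and read around that ring the atoms run C4, N1, N6, N5, N2 and back to C4. C4 is the one carbon of this ring: beyond its two ring neighbours, N1 and N2, it carries the aryl group through a single bond, and the methoxy group stands para to that bond on the benzene ring. N5 has N6 and N2 as its ring neighbours and carries the methyl group as its third substituent. N1, N6 and N2 bear no substituent. N1 and N6 are the adjacent pair that links C4 to N5 along one path around the ring, and N2 alone links them along the other. Two bonds break: C4-N1 and N5-N6. The pair N1 and N6 leaves the ring as a free molecule of dinitrogen, in which N6-N1 is drawn as a triple bond. One reactant molecule thus gives two product molecules. The atoms C4, N2 and N5 remain as an open chain with N2 in the middle, and C4-N2 is drawn there as a triple bond. In this chain N2 bears a formal positive charge, N5 bears a formal negative charge beside its methyl group, and C4 keeps the aryl group. Both barriers count from the reactant at its lowest located minimum, at B3LYP-D3(BJ)/def2-SVP in the gas phase, with geometries and harmonic frequencies of that level; in this class one molecule passes through the saddle point. The energy that vibrations keep at absolute zero, the zero-point energy, differs between starting point and saddle point: that difference is added. In electronic energy 44.0 kcal/mol, with zero-point energy 40.2 kcal/mol: this reaction's correction comes to -3.8 kcal/mol. In the 197 reactions counted for this class the median correction is -3.7 kcal/mol, four in five from -3.9 kcal/mol to -3.6 kcal/mol. Taking 3.7 kcal/mol off the electronic barrier of each of these reactions gave the one with zero-point energy to within 0.2 kcal/mol in at least four cases in five: the margin to keep. What the median correction gives here, 40.3 kcal/mol, misses the computed 40.2 kcal/mol by 0.1 kcal/mol: inside the margin.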